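`CCC[CH2:9][S:3][S@:4](C(C)(C)C)=[O:5]`

The bonds of this step change in a ring of five atoms, C9, S3, S4, O5 and H9: `CCC[CH2:9][S:3][S@:4](C(C)(C)C)=[O:5]>>CCC[CH:9]=[S:3].CC(C)(C)[S:4][OH:5]`. As drawn, from left to right, this step is a syn elimination of a thiosulfinate over five centres, giving a thiocarbonyl compound and a sulfenic acid. The reactant, `CCC[CH2:9][S:3][S@@:4](=[O:5])C(C)(C)C`, is an open-chain molecule in which two linked sulfur atoms, S3 and S4, join a butyl group to a tert-butyl group. S3 is bonded to C9, the methylene carbon at the head of the butyl group, and H9 is one of the two hydrogens on C9. A propyl chain is the carbon substituent at C9. S4 is the sulfinyl sulfur: it bears the tert-butyl group, O5 is drawn double-bonded to it, and it is drawn with a defined configuration. The first product, `CCC[CH:9]=[S:3]`, is butanethial, with C9 and S3 as its thiocarbonyl pair. The second product, `CC(C)(C)[S:4][OH:5]`, is the tert-butyl sulfenic acid, in which the former H9 sits on O5 and S4 carries no stereo mark. C9 and S3 thus end in one product, while S4, O5 and H9 end in the other. One bond is new on the product side, H9-O5. Two bonds are gone, H9-C9 and S3-S4. C9-S3 rises to a double bond, and S4-O5 drops to a single bond. Energies, geometries and harmonic frequencies alike come from B3LYP-D3(BJ)/def2-SVP, gas phase; for both reaction energies the reactant side's energy is taken off the product side's: a difference between the separate, relaxed molecules of the two sides; in this class one molecule becomes two. The correction of this step is -2.1 kcal/mol: its reaction energy is 18.3 kcal/mol in electronic energy and 16.2 kcal/mol with zero-point energy. Every vibration keeps some energy even at absolute zero, its zero-point energy; two molecules made from one have fewer vibrations together than the one had. Taking every class together, over 8,144 computed steps in which one molecule becomes two, none larger than 24 non-hydrogen atoms, the corrections have their median at -3.8 kcal/mol; -5.0 kcal/mol to -2.4 kcal/mol holds four in five; for any such step of a class not counted here: take 3.8 kcal/mol off its electronic reaction energy; margin 1.4 kcal/mol. Set apart as this class, 83 counted steps show a median correction of -2.5 kcal/mol, with -2.8 kcal/mol to -2.0 kcal/mol for four in five; this step lies inside that range. The finer rule puts the reaction energy with zero-point energy of a further step of the class at its electronic reaction energy less 2.5 kcal/mol, margin 0.5 kcal/mol (how far that range reaches from its median); the margins told here describe the correction's spread, not the reaction energy's accuracy. The coarser rule, worked on this step, gives 14.5 kcal/mol where the calculation has 16.2 kcal/mol: 1.7 kcal/mol apart, outside the coarser rule's margin of 1.4 kcal/mol. The class's rule on this step: 18.3 kcal/mol less 2.5 kcal/mol gives 15.8 kcal/mol, 0.4 kcal/mol from the computed 16.2 kcal/mol, inside the class's margin of 0.5 kcal/mol; here the class's rule comes nearer.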